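Which bonds change when the azimine `C/[N:7]=[N+:5](\C)[N-:9]C(=O)C(F)(F)F` meets the alkyne `[CH:8]#[C:6]c1ccncc1`, and what stands at each reacting atom? In the azimine, three nitrogens form a chain. N7 bears a methyl group and is drawn with a double bond to N5. N5, the middle atom, bears a second methyl group and the formal positive charge. N9 bears the formal negative charge and a trifluoroacetyl group, whose carbonyl carbon is bonded directly to N9 and carries the trifluoromethyl group. In the alkyne, a terminal triple bond joins C6 and C8. C6 bears a pyridine ring, attached through the ring carbon opposite the ring nitrogen, and C8 bears one hydrogen. With labels, the reaction is `C/[N:7]=[N+:5](\C)[N-:9]C(=O)C(F)(F)F.c1cc([C:6]#[CH:8])ccn1>>C[N:7]1[N:5](C)[N:9](C(=O)C(F)(F)F)[C:6](c2ccncc2)=[CH:8]1`.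

As drawn, from left to right, this step is a 1,3-dipolar cycloaddition of an azimine to an alkyne.

Two bonds form. N7-C8 joins the nitrogen with the methyl group to the alkyne carbon with the hydrogen. N9-C6 joins the nitrogen with the trifluoroacetyl group to the alkyne carbon with the pyridine ring. N5 takes no new partner. N7-N5 drops to a single bond, and C8-C6 drops to a double bond. N5-N9 is drawn as a single bond on both sides of the arrow. At the saddle point, the reacting atoms N7, N5, N9, C6 and C8 form a ring of five atoms. The product `C[N:7]1[CH:8]=[C:6](c2ccncc2)[N:9](C(=O)C(F)(F)F)[N:5]1C` holds a new ring of three nitrogens and two carbons, whose one double bond lies between C6 and C8, and it carries no formal charges.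

The geometries come from B3LYP-D3(BJ)/def2-SVP; the barriers, electronic energies in the gas phase, count from the separated molecules. At B3LYP-D3(BJ)/def2-SVP this step's barrier is 5.8 kcal/mol, at B3LYP-D3(BJ)/def2-TZVP 11.7 kcal/mol: a move by +5.9 kcal/mol. Among the 255 steps of its class computed alike the median move is +5.2 kcal/mol; between +3.7 kcal/mol and +6.3 kcal/mol lie eight of ten: this step lies inside that span. For a next step of this class computed alike: add the class's median to the barrier at B3LYP-D3(BJ)/def2-SVP and allow for 1.5 kcal/mol: so near the sum came to the barrier at B3LYP-D3(BJ)/def2-TZVP in eight of ten or more of these steps. Held against this step: the sum, 11.0 kcal/mol, lies 0.7 kcal/mol from the barrier at B3LYP-D3(BJ)/def2-TZVP, 11.7 kcal/mol: inside the allowance.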